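`C[B:4](c1ccncc1)[CH2:8][C:6]#[N:1]`

Start at boron. B4 carries a methyl group, a pyridyl ring and the methylene carbon C8, and C8 in turn carries the cyano group, with C6 triple-bonded to N1. Here is the change as drawn: `C[B:4](c1ccncc1)[CH2:8][C:6]#[N:1]>>C[B:4](c1ccncc1)[N:1]=[C:6]=[CH2:8]`.

As drawn, from left to right, this step is a 1,3 shift of boron from carbon to nitrogen in alpha-boryl nitriles.

What has to happen to the bonds? The B4-N1 bond forms and the B4-C8 bond breaks. C8-C6 rises to a double bond, and C6-N1 drops to a double bond.

What would you guess from the drawing alone? The forecaster reasoned that a boron-nitrogen bond should be stronger than a boron-carbon bond. It expected strong donation from N1 into the empty boron orbital of the product. The forecaster also argued that cumulated double bonds should be less stable than a triple bond plus a single bond. It expected these effects to nearly cancel, with the product ending slightly above the reactant. For the climb, the forecaster reasoned that the cost should lie in bending the linear cyano unit toward boron. It thought the empty boron orbital should hold the bridging arrangement together, and that the short, stiff cyano unit should make the shift harder than an allyl migration.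

Now for the numbers. Energies are given in electronic energy at ωB97M-V/def2-TZVP//B3LYP-D3(BJ)/def2-SVP in the gas phase and a barrier is counted from the reactant at its lowest located minimum, unless something else is named. How high is the climb? The calculation arrives at a barrier of 26.5 kcal/mol at ωB97M-V/def2-TZVP//B3LYP-D3(BJ)/def2-SVP in the gas phase, in electronic energy, above the reactant at its lowest located minimum. The blind forecast of 22.0 kcal/mol for the barrier in electronic energy above the reactant at its lowest located minimum at ωB97M-V/def2-TZVP//B3LYP-D3(BJ)/def2-SVP in the gas phase turned out 4.5 kcal/mol too low.

From where do you count? The minimum at the reactant end of the path is a starting point of its own, and counting from there you get a barrier of 25.0 kcal/mol at ωB97M-V/def2-TZVP//B3LYP-D3(BJ)/def2-SVP in the gas phase, in electronic energy, above the minimum at the reactant end of the path.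

What if you keep the structures and change the method? Keeping the structures of the saddle point and of the minima on both sides as B3LYP-D3(BJ)/def2-SVP gave them, the barrier in electronic energy above the reactant at its lowest located minimum in the gas phase is 26.6 kcal/mol at B3LYP-D3(BJ)/def2-SVP, 26.7 kcal/mol at B3LYP-D3(BJ)/6-31G(d), 28.2 kcal/mol at B3LYP-D3(BJ)/def2-TZVP, 25.7 kcal/mol at M06-2X/6-311+G(d,p) and 26.5 kcal/mol at ωB97M-V/def2-TZVP.

Keep the functional and change the basis. With B3LYP-D3(BJ)/def2-SVP as the reference, B3LYP-D3(BJ)/6-31G(d)//B3LYP-D3(BJ)/def2-SVP moves the barrier, counted from the reactant at its lowest located minimum, by no more than 0.1 kcal/mol, in electronic energy in the gas phase: the two values count as about the same. With B3LYP-D3(BJ)/def2-SVP as the reference, B3LYP-D3(BJ)/def2-TZVP//B3LYP-D3(BJ)/def2-SVP gives a barrier, counted from the reactant at its lowest located minimum, that is 1.6 kcal/mol higher, in electronic energy in the gas phase. Now change the functional as well. With B3LYP-D3(BJ)/def2-SVP as the reference, M06-2X/6-311+G(d,p)//B3LYP-D3(BJ)/def2-SVP moves the barrier, counted from the reactant at its lowest located minimum, by no more than 0.9 kcal/mol, in electronic energy in the gas phase: the two values count as about the same.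

Last, what does a surrounding continuum do? At B3LYP-D3(BJ)/def2-SVP, in electronic energy, a conductor-like polarizable continuum model of acetonitrile in place of the gas phase raises the barrier, counted from the reactant at its lowest located minimum, by 2.7 kcal/mol. Next, at B3LYP-D3(BJ)/def2-SVP, in electronic energy, the SMD (solvation model based on density) continuum model of acetonitrile in place of the gas phase raises the barrier, counted from the reactant at its lowest located minimum, by 2.8 kcal/mol. Then, at B3LYP-D3(BJ)/def2-SVP, in electronic energy, a conductor-like polarizable continuum model of toluene in place of the gas phase raises the barrier, counted from the reactant at its lowest located minimum, by 1.5 kcal/mol.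

Where does the step lead? The calculation reports a reaction energy of -0.2 kcal/mol at ωB97M-V/def2-TZVP//B3LYP-D3(BJ)/def2-SVP in the gas phase, in electronic energy, between the reactant and the product, each at its lowest located minimum. The blind forecast of 3.0 kcal/mol for the reaction energy in electronic energy between the reactant and the product, each at its lowest located minimum at ωB97M-V/def2-TZVP//B3LYP-D3(BJ)/def2-SVP in the gas phase turned out 3.2 kcal/mol too high. The path shows a reaction energy of -1.6 kcal/mol at ωB97M-V/def2-TZVP//B3LYP-D3(BJ)/def2-SVP in the gas phase, in electronic energy, between the minima at the two ends of the path. The geometry's method gives a reaction energy of -8.7 kcal/mol at B3LYP-D3(BJ)/def2-SVP in the gas phase, in electronic energy, between the minima at the two ends of the path.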